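In `N#Cc1cccc([C@@H]2C[C@@H:2]3[C:9](=O)[O:5][C@H:1]2[CH:7]=[CH:4]3)c1>>O=[C:9]=[O:5].N#Cc1cccc([C@@H]2C[CH:2]=[CH:4][CH:7]=[CH:1]2)c1` the bonds that have to break are C2-C9 and C1-O5, and no bond is drawn between atoms that were apart in the reactant. As drawn, from left to right, this step is a retro-Diels-Alder loss of carbon dioxide from the bicyclic adduct of a 2-pyrone and an alkene. The reactant is a bicyclic lactone with two bridgehead carbons, C1 and C2, joined by three bridges of two atoms each. One bridge is the alkene between C4 and C7, with C7 on C1 and C4 on C2. The second is the lactone unit, with the ring oxygen O5 on C1 and the carbonyl carbon C9 on C2. The third is a saturated pair of carbons: a methylene on C2 and, on C1, a methine that carries a meta-cyanophenyl group. Any two bridges close a six-membered ring with the bridgeheads. Each bridgehead also bears one hydrogen, and both are stereocentres as drawn. O5 and C9 leave as carbon dioxide, in which O5-C9 rises to a double bond. The new feature of the remaining carbocycle is a conjugated diene: C2-C4 and C7-C1 each rise to a double bond, and C4-C7 drops to a single bond. C1 and C2 are now alkene carbons, each with one hydrogen, and the aryl-bearing methine is the one stereocentre of the cyclohexadiene. On geometries from B3LYP-D3(BJ)/def2-SVP throughout: electronic energies in the gas phase, with barriers from the reactant at its lowest located minimum. This step's barrier reads 32.9 kcal/mol at B3LYP-D3(BJ)/def2-SVP and 30.8 kcal/mol at B3LYP-D3(BJ)/def2-TZVP, a move by -2.1 kcal/mol. The class's own record, 244 steps computed alike: a median move of -2.4 kcal/mol, eight of ten from -3.0 kcal/mol to -1.9 kcal/mol: this step lies inside that span. What carries over to a next step computed alike is the barrier at B3LYP-D3(BJ)/def2-SVP plus the class's median, with an allowance of 0.6 kcal/mol, as an estimate of the barrier at B3LYP-D3(BJ)/def2-TZVP: of the steps counted, eight of ten or more bear that out. With nothing added this step's barrier at B3LYP-D3(BJ)/def2-SVP lies 2.1 kcal/mol from the one at B3LYP-D3(BJ)/def2-TZVP; the class's median brings it to 30.5 kcal/mol, which is 0.3 kcal/mol off: within the allowance. This step is one of the 244 steps counted. B3LYP-D3(BJ)/def2-TZVP puts this step's barrier too low: on the same geometries ωB97M-V/def2-TZVP gives 40.6 kcal/mol.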